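A: All the forecaster had was the drawing of the step, with the structures, the bonds that change, the level, the medium and the question asked. The numbers of the calculation were hidden from it. Here is the step as drawn: `c1coc(N2[CH2:7][CH:6]=[CH:4][CH2:8]2)c1>>c1coc(-n2[cH:7][cH:6][cH:4][cH:8]2)c1.[H][H]`.

B: What kind of step is that?

A: As drawn, from left to right, this step is a loss of dihydrogen from a five-membered ring (a 1,4-elimination across the ring).

B: Walk me through the drawing, then. What can anyone read off it?

A: The reactant `[CH:4]1=[CH:6][CH2:7]N(c2ccco2)[CH2:8]1` has a ring of five atoms: the nitrogen, C7, C6, C4 and C8. C7 and C8 both stand next to the nitrogen, and the furan ring hangs on that nitrogen. H7 is bonded to C7 and H8 is bonded to C8. The ring's double bond joins C6 and C4.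

B: And which bonds have to change?

A: H7-C7 and C8-H8 break, and H7-H8 forms. C7-C6 and C4-C8 gain double-bond character, while C6-C4 drops to a single bond. What leaves the ring is `[H][H]`, and what stays behind is `c1coc(-n2cccc2)c1`.

B: How did the forecaster get from that drawing to a barrier?

A: The forecaster reasoned that two strong carbon-hydrogen bonds had to stretch a long way before the weak new contact between the hydrogens paid much back. It expected the nitrogen lone pair to weaken the neighbouring carbon-hydrogen bonds somewhat. The forecaster argued that the stabilisation of the product ring should trim the barrier a little, and that the furan should stay a remote spectator.

B: What shape of saddle point did it have in mind?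

A: The forecaster pictured H7-C7 clearly stretched and H7-H8 still longer than in free dihydrogen. The forecaster reasoned that bond breaking would be well advanced with the new bond only partly formed. The forecaster concluded that the ring would stand roughly midway and that the transition state would be central.

B: Now the calculation. What does it locate?

A: It locates a saddle point with a single imaginary frequency of 1670i cm-1, and the path runs in one stage.

B: Start with the two hydrogens, then. How close are they at that point?

A: On the way to an H7-H8 distance of 0.76 Å at the product end of the path, the calculation passes through an H7-H8 distance of 1.10 Å at the transition state. The forecast of 1.05 Å for H7-H8 is 0.05 Å shorter than the calculated value and counts as a hit.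

B: And the bonds being broken?

A: H7-C7 goes from an H7-C7 distance of 1.11 Å at the reactant end of the path to an H7-C7 distance of 1.51 Å at the transition state. The forecast of 1.42 Å for H7-C7 is 0.09 Å shorter than the calculated value and counts as a hit. On the other side of the ring, H7-C7 at the transition state, 1.51 Å, and C8-H8, 1.50 Å, are about the same.

B: Lengths are one measure. What about the electrons?

A: By bond order is meant the Wiberg bond order in the IAO basis, by charge the IAO charge, at B3LYP-D3(BJ)/def2-SVP. The calculation assigns a bond order of 0.40 for H7-H8 at the transition state, next to a bond order of 0.48 for H7-C7 and a bond order of 0.48 for C8-H8. Inside the ring it assigns a bond order of 1.22 for C7-C6, a bond order of 1.22 for C4-C8 and a bond order of 1.66 for C6-C4.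

B: Where does the charge on the two departing atoms go?

A: H7 goes from a charge of 0.13 e on H7 at the reactant end of the path to a charge of -0.01 e on H7 at the transition state. H8 goes from a charge of 0.13 e on H8 at the reactant end of the path to a charge of -0.01 e on H8 at the transition state.

B: What does the motion across the saddle point look like?

A: H7-H8 makes up 57% of the stretching of the three forming and breaking bonds in the imaginary mode, and along the path H7-C7 and C8-H8 change together.

B: So where does the saddle point stand between the two ends?

A: H7-H8 has covered 40% of the way to its product bond order at the transition state, and H7-C7 has covered 49% of the way to its product bond order. The three forming and breaking bonds have made 46% of their change in bond order on average. The blind forecast that the transition state would be central holds: the transition state is central.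

B: That leaves the energies. What does the whole step cost?

A: What follows is electronic energy at ωB97M-V/def2-TZVP on geometries from B3LYP-D3(BJ)/def2-SVP in the gas phase wherever nothing else is named, with each barrier counted from the minimum at the reactant end of the path. Over the whole step the calculation has a reaction energy in electronic energy between the minima at the two ends of the path at ωB97M-V/def2-TZVP//B3LYP-D3(BJ)/def2-SVP in the gas phase that comes to 10.0 kcal/mol.

B: Does a continuum medium touch the climb?

A: Going from the gas phase to the SMD (solvation model based on density) continuum model of acetonitrile at B3LYP-D3(BJ)/def2-SVP, in electronic energy, moves the barrier, counted from the reactant at its lowest located minimum, by 0.0 kcal/mol, which counts as about the same. For toluene, going from the gas phase to the SMD (solvation model based on density) continuum model of toluene at B3LYP-D3(BJ)/def2-SVP, in electronic energy, moves the barrier, counted from the reactant at its lowest located minimum, by 0.3 kcal/mol, which counts as about the same.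

B: And how high is the climb itself, across the methods?

A: On the geometries optimised at B3LYP-D3(BJ)/def2-SVP, the saddle point's and those of the minima on both sides, the barrier in electronic energy above the minimum at the reactant end of the path in the gas phase comes to 52.8 kcal/mol at B3LYP-D3(BJ)/def2-SVP, 55.5 kcal/mol at M06-2X/6-311+G(d,p), 56.5 kcal/mol at ωB97X-D/def2-SVP, 56.0 kcal/mol at ωB97X-D/def2-TZVP and 54.2 kcal/mol at ωB97M-V/def2-TZVP. The blind forecast of 43.0 kcal/mol for the barrier in electronic energy above the minimum at the reactant end of the path at ωB97M-V/def2-TZVP//B3LYP-D3(BJ)/def2-SVP in the gas phase lies 11.2 kcal/mol under the calculated value.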